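Both paths start from the same two molecules, `O=[C:7]=[C:6](F)F` and `CC[C:2]#[C:1]OC(F)(F)F`. In the ketene, C7 carries the oxygen and is doubly bonded to C6, and C6 carries two fluorine atoms. In the other molecule, C1 and C2 are joined by a triple bond. C1, the heavier-group carbon, carries the trifluoromethoxy group through its oxygen; C2, the lighter-group carbon, carries the ethyl group.

The two paths also share their outline. Each joins the two molecules through two new carbon-carbon bonds, and each product holds a four-membered ring. C6-C7 drops to a single bond in both products, and C1-C2 is drawn there as a double bond. C7 keeps its oxygen as a carbonyl group, and C6 keeps both fluorine atoms.

Where, then, do the paths part? The fork lies in which carbon of the triple bond meets C7. The lighter-group carbon to carbonyl carbon path is drawn as `O=[C:7]=[C:6](F)F.CC[C:2]#[C:1]OC(F)(F)F>>CC[C:2]1=[C:1](OC(F)(F)F)[C:6](F)(F)[C:7]1=O`: C7-C2 forms, and C6-C1 closes the ring. The heavier-group carbon to carbonyl carbon path is drawn as `O=[C:7]=[C:6](F)F.CC[C:2]#[C:1]OC(F)(F)F>>CC[C:2]1=[C:1](OC(F)(F)F)[C:7](=O)[C:6]1(F)F`: C7-C1 forms, and C6-C2 closes the ring.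

To follow a new bond along a path, its bond order serves as the measure, and the bond orders are of Wiberg's kind, in the IAO basis, at B3LYP-D3(BJ)/def2-SVP. Three questions are open. How far has each new bond come at each transition state? What barrier does each path have? In what do the two transition states differ?

Take the path to `CC[C:2]1=[C:1](OC(F)(F)F)[C:6](F)(F)[C:7]1=O`, where the new bonds are C7-C2 and C6-C1. In the calculation, C7-C2 has covered 35% of the way to its product bond order at the transition state of the lighter-group carbon to carbonyl carbon path, and C6-C1 has covered 6% of the way to its product bond order. On average the two forming bonds stand at 21% of their change in bond order.

Now the path to `CC[C:2]1=[C:1](OC(F)(F)F)[C:7](=O)[C:6]1(F)F`, with its new bonds C7-C1 and C6-C2. For this pair, C7-C1 has covered 30% of the way to its product bond order at the transition state of the heavier-group carbon to carbonyl carbon path, and C6-C2 has covered 7% of the way to its product bond order. On average the two forming bonds stand at 18% of their change in bond order.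

What barrier belongs to each of these transition states? Here the level is ωB97M-V/def2-TZVP//B3LYP-D3(BJ)/def2-SVP in the gas phase, energies are told in electronic energy and a barrier is measured from the separated molecules, save where something else is named. The barrier in electronic energy above the separated molecules at ωB97M-V/def2-TZVP//B3LYP-D3(BJ)/def2-SVP in the gas phase on the heavier-group carbon to carbonyl carbon path, 6.9 kcal/mol, and that on the lighter-group carbon to carbonyl carbon path, 6.2 kcal/mol, are about the same.

How wide is the gap between the two? The barrier in electronic energy above the separated molecules at ωB97M-V/def2-TZVP//B3LYP-D3(BJ)/def2-SVP in the gas phase of the lighter-group carbon to carbonyl carbon path and that of the heavier-group carbon to carbonyl carbon path lie 0.7 kcal/mol apart, which counts as about the same. Can one path be named over the other? The lighter-group carbon to carbonyl carbon path and the heavier-group carbon to carbonyl carbon path lie too close to name a winner.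

That leaves the transition states themselves. Does one of them stand further along its path in bond order? The mean share of their change in bond order that the two forming bonds have made at the transition state of the heavier-group carbon to carbonyl carbon path, 18%, and that at the transition state of the lighter-group carbon to carbonyl carbon path, 21%, are about the same. And where on the way from reactants to product do they lie? The transition state is early in both paths.

Which of the two new bonds has come further on each path? The lighter-group path comes first: C7-C2 is further along than C6-C1 at the transition state of the lighter-group carbon to carbonyl carbon path. For its rival, at the transition state of the heavier-group carbon to carbonyl carbon path, C7-C1 is further along than C6-C2.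

How evenly do the two new bonds grow on each path? The calculation sets one number against the other here: the synchronicity at the transition state of the heavier-group carbon to carbonyl carbon path, 0.37, is larger than that at the transition state of the lighter-group carbon to carbonyl carbon path, 0.30.

The products differ in how the ring is connected. In `CCC1=C(OC(F)(F)F)C(F)(F)C1=O` the carbonyl carbon is bonded to the carbon with the ethyl group, and in `CCC1=C(OC(F)(F)F)C(=O)C1(F)F` it is bonded to the carbon with the trifluoromethoxy group. What reaction energy goes with each? For these two ring closures, the reaction energy in electronic energy between the separate, relaxed molecules of the two sides at ωB97M-V/def2-TZVP//B3LYP-D3(BJ)/def2-SVP in the gas phase on the heavier-group carbon to carbonyl carbon path, -85.9 kcal/mol, and that on the lighter-group carbon to carbonyl carbon path, -85.6 kcal/mol, are about the same.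

And how do the two barriers stand at the level used for the geometries? The barrier in electronic energy above the separated molecules at B3LYP-D3(BJ)/def2-SVP in the gas phase on the heavier-group carbon to carbonyl carbon path, 2.2 kcal/mol, and that on the lighter-group carbon to carbonyl carbon path, 1.6 kcal/mol, are about the same.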